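The bonds to make and break, labels on the atoms, can be read from the drawn step: `[CH:3]#[N+:2][NH-:8].COC[C:6](COC)=[O:1]>>COC[C:6]1(COC)[NH:8][N:2]=[CH:3][O:1]1`. The step drawn here, read from left to right, is a 1,3-dipolar cycloaddition of a nitrile imine to a carbonyl group.

Two bonds form, C3-O1 and N8-C6, and no bond breaks outright as drawn: C3-N2 drops to a double bond and O1-C6 drops to a single bond. N2-N8 is drawn single on both sides, so the drawing shows no change there.

One molecule, `[CH:3]#[N+:2][NH-:8]`, is a chain of three heavy atoms: C3, N2, N8. C3 carries one hydrogen and a triple bond to N2. N2 carries the formal positive charge. N8 carries the formal negative charge and one hydrogen. Both ends of the chain hold hydrogen alone, with no other substituent.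

The other molecule, `COC[C:6](COC)=[O:1]`, is a ketone. C6 is the carbonyl carbon, double-bonded to O1, and it bears two identical methoxymethyl groups, one on each side. None of the bonds inside those groups changes in this step.

The ends pair up like this: the carbon end of the chain, C3, meets the carbonyl oxygen O1, and the nitrogen end, N8, meets the carbonyl carbon C6. At the saddle point C3, N2, N8, C6 and O1 form a ring of five atoms.

The product, `COC[C:6]1(COC)[NH:8][N:2]=[CH:3][O:1]1`, holds a new five-membered ring of C6, N8, N2, C3 and O1. C6 now bears O1, N8 and both methoxymethyl groups, C3 bears its hydrogen, O1 and a double bond to N2, and N8 keeps its hydrogen. The formal charges are gone.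

Barriers from the separated molecules, in electronic energy, in the gas phase, on geometries optimised at B3LYP-D3(BJ)/def2-SVP. Between M06-2X/def2-TZVP and ωB97M-V/def2-TZVP this step's barrier moves by -1.5 kcal/mol: from 6.0 kcal/mol to 4.5 kcal/mol. The 35 steps of its class computed alike show -2.0 kcal/mol in the median for that change, eight of ten between -3.3 kcal/mol and -1.5 kcal/mol: this step lies at the upper edge of that span. What to allow for on a next step of this class computed alike: 1.3 kcal/mol around the barrier at M06-2X/def2-TZVP with the class's median added, as in eight of ten or more of these steps. For this step too the sum came within the allowance: 4.0 kcal/mol, 0.5 kcal/mol from its barrier at ωB97M-V/def2-TZVP; without the median added the miss is 1.5 kcal/mol; this step is one of the 35 steps counted.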